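The bonds to be made and broken, by their atom labels, start from this drawing: `CC(=O)[N-:1][N+:7](C)=[CH2:3].CCOC[C:6]#[CH:5]>>CCOC[C:6]1=[CH:5][N:1](C(C)=O)[N:7](C)[CH2:3]1`. The step drawn here, read from left to right, is a 1,3-dipolar cycloaddition of an azomethine imine to an alkyne. Two bonds have to be made, C3-C6 and N1-C5, and no bond is broken outright. C3-N7 drops to a single bond, and C6-C5 drops from a triple to a double bond. The azomethine imine `[CH2:3]=[N+:7](C)[N-:1]C(C)=O` offers a chain of three atoms, N1, N7 and C3. N1 carries the negative charge and an acetyl group. N7 carries the positive charge and a methyl group, and it is double-bonded to C3, a methylene end with two hydrogens. The partner `[CH:5]#[C:6]COCC` is a terminal alkyne: C5 carries the alkyne hydrogen, and C6 carries the ethoxymethyl group, a methylene joined through oxygen to an ethyl group. The product `CCOC[C:6]1=[CH:5][N:1](C(C)=O)[N:7](C)[CH2:3]1` carries a new five-membered ring, with the two nitrogens adjacent and no formal charges left. N1 now bears the acetyl group, N7 and C5, while N7 bears the methyl group, N1 and C3. The geometries come from B3LYP-D3(BJ)/def2-SVP; the barriers, electronic energies in the gas phase, count from the separated molecules. This step's barrier reads 7.9 kcal/mol at B3LYP-D3(BJ)/def2-SVP and 11.4 kcal/mol at B3LYP-D3(BJ)/def2-TZVP, a move by +3.5 kcal/mol. In its class the 392 steps computed alike have a median move of +4.2 kcal/mol; the middle eight tenths reach from +3.2 kcal/mol to +5.2 kcal/mol: this step lies inside that span. The barrier at B3LYP-D3(BJ)/def2-TZVP of a next step computed alike is estimated by its barrier at B3LYP-D3(BJ)/def2-SVP with the class's median added, give or take 1.0 kcal/mol: for eight of ten or more of the counted steps the allowance was enough. If nothing is added, this step's barrier at B3LYP-D3(BJ)/def2-SVP is 3.5 kcal/mol off the one at B3LYP-D3(BJ)/def2-TZVP; the sum with the median is 12.1 kcal/mol, 0.7 kcal/mol the distance left: within the allowance. This step belongs to the 392 steps counted.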